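The bonds to make and break in `[NH:2]=[CH2:3].C#[C:1][CH:8](CN)[NH2:7]>>C#[C:1][CH2:3][NH2:2].[H]/[N:7]=[CH:8]\CN` are these: C3-C1 and N2-H7 form, C8-C1 and N7-H7 break. Alongside them, C8-N7 rises to a double bond and C3-N2 drops to a single bond. Let us read the board from the left. The imine `[CH2:3]=[NH:2]` has its double bond between C3 and N2. In `C#[C:1][CH:8]([NH2:7])CN`, C8 carries the ethynyl group through C1, the nitrogen N7 with its hydrogen H7, and an aminomethyl group that none of these changes touches. The ethynyl group passes from C8 to C3, and H7 passes from N7 to N2. On the right, `C#[C:1][CH2:3][NH2:2]` has the ethynyl group on C3, and `[H]/[N:7]=[CH:8]\CN` has N7 doubly bonded to C8.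

We find the saddle point by optimising at B3LYP-D3(BJ)/def2-SVP, and the minima on both sides come from the same level. At that saddle point the reacting atoms C1, C3, N2, H7, N7 and C8 form a ring of six atoms. Every other level here is a single point on those geometries. So we have two questions for the board. How far does the barrier differ from one level to the next? And how far does the reaction energy differ? What follows is electronic energy at B3LYP-D3(BJ)/def2-SVP in the gas phase wherever nothing else is named, with each barrier counted from the separated molecules.

We begin with the level that shares its basis set with the geometry's own. Set against B3LYP-D3(BJ)/def2-SVP, B3LYP/def2-SVP//B3LYP-D3(BJ)/def2-SVP raises the barrier, counted from the separated molecules, by 5.1 kcal/mol, both in electronic energy in the gas phase. Next come the two levels with the other basis set, one functional after the other. Set against B3LYP-D3(BJ)/def2-SVP, M06-2X/def2-TZVP//B3LYP-D3(BJ)/def2-SVP raises the barrier, counted from the separated molecules, by 11.3 kcal/mol, both in electronic energy in the gas phase. Our third shift belongs to the remaining level. Set against B3LYP-D3(BJ)/def2-SVP, ωB97M-V/def2-TZVP//B3LYP-D3(BJ)/def2-SVP raises the barrier, counted from the separated molecules, by 14.1 kcal/mol, both in electronic energy in the gas phase.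

With the shifts on the board, we write up the barriers themselves, starting from the geometry's own level and keeping the same order of levels. On the geometries optimised at B3LYP-D3(BJ)/def2-SVP, the saddle point's and those of the minima on both sides, the barrier in electronic energy above the separated molecules in the gas phase comes to 42.4 kcal/mol at B3LYP-D3(BJ)/def2-SVP, 47.4 kcal/mol at B3LYP/def2-SVP, 53.7 kcal/mol at M06-2X/def2-TZVP and 56.5 kcal/mol at ωB97M-V/def2-TZVP.

Now the reaction energies, from the separate molecules on the left to those on the right. We start again from the geometry's own level, which gives a -3.6 kcal/mol reaction energy in electronic energy between the separate, relaxed molecules of the two sides at B3LYP-D3(BJ)/def2-SVP in the gas phase. Beside it we write a -4.9 kcal/mol reaction energy in electronic energy between the separate, relaxed molecules of the two sides at B3LYP/def2-SVP//B3LYP-D3(BJ)/def2-SVP in the gas phase. The two levels with the other basis set give a -3.0 kcal/mol reaction energy in electronic energy between the separate, relaxed molecules of the two sides at M06-2X/def2-TZVP//B3LYP-D3(BJ)/def2-SVP in the gas phase and then a -2.9 kcal/mol reaction energy in electronic energy between the separate, relaxed molecules of the two sides at ωB97M-V/def2-TZVP//B3LYP-D3(BJ)/def2-SVP in the gas phase.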